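In `C[N:7]1[C:4](=[O:9])[C:6](=[O:8])[C:5](C=O)=[C:2]1C(F)(F)F>>C/[N:7]=[C:2](\C(F)(F)F)[C:5](C=O)=[C:6]=[O:8].[C-:4]#[O+:9]`, the drawing places a methyl group on N7, a trifluoromethyl group on C2 and a formyl group on C5, the ring carbon next to C2. As drawn, from left to right, this step is a loss of carbon monoxide from a pyrrole-2,3-dione to an imidoylketene. The reactant is a five-membered ring of one nitrogen and four carbons. Its atoms run N7, C4, C6, C5, C2 and back to N7. C4 carries O9 as an amide carbonyl, C6 carries O8 as a ketone carbonyl, and C5 and C2 share the carbon-carbon double bond of the ring. Two molecules stand on the product side. One is the open-chain imidoylketene `C/[N:7]=[C:2](\C(F)(F)F)[C:5](C=O)=[C:6]=[O:8]`; the other is carbon monoxide, `[C-:4]#[O+:9]`, made of C4 and O9 alone. N7-C4 breaks and C4-C6 breaks, and these are the two ring bonds at C4. N7-C2 rises to a double bond, which gives an imine with the methyl group on its nitrogen and the trifluoromethyl group on its carbon. C5-C2 drops to a single bond. C6-C5 rises to a double bond, and C6 becomes the central carbon of the ketene. C4-O9, drawn double in the reactant, is drawn triple in carbon monoxide, with a formal negative charge on C4 and a formal positive charge on O9. No pair of atoms unbonded in the reactant is bonded in the products. Only the level of the energy changes: the geometries are those of B3LYP-D3(BJ)/def2-SVP; reaction energies are differences between the separate, relaxed molecules of the two sides; electronic energies in the gas phase are used throughout. For this step the calculation gives a reaction energy of 32.9 kcal/mol at B3LYP-D3(BJ)/def2-SVP and of 23.7 kcal/mol at B3LYP-D3(BJ)/def2-TZVP; the shift is -9.2 kcal/mol. In this class, with 226 steps counted, the median shift is -9.1 kcal/mol, with eight of ten between -9.6 kcal/mol and -8.5 kcal/mol; this step is among those counted and lies inside that span. Given a further step of the class, the reaction energy at B3LYP-D3(BJ)/def2-TZVP is estimated as the one at B3LYP-D3(BJ)/def2-SVP less 9.1 kcal/mol, give or take 0.6 kcal/mol, that span's farthest reach from its median; such a margin covers the move from one level to the other and says nothing of the error left at the second. This step by the rule: 32.9 kcal/mol less 9.1 kcal/mol comes to 23.8 kcal/mol; the value computed at B3LYP-D3(BJ)/def2-TZVP is 23.7 kcal/mol; the difference, 0.1 kcal/mol, is inside the margin.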